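`C/[N+:8]([CH2-:9])=[CH:3]/C.Cl[C:1]#[CH:2]>>C[N:8]1[CH2:9][CH:2]=[C:1](Cl)[C@@H:3]1C`

`C/[N+:8]([CH2-:9])=[CH:3]/C.COC[C:1]#[CH:2]>>COC[C:1]1=[CH:2][CH2:9][N:8](C)[C@@H:3]1C`

The two reactions shown share their class: either one, taken from left to right as drawn, is a 1,3-dipolar cycloaddition of an azomethine ylide to an alkyne.

The single change between the two structures: the chloro member carries a chlorine atom on C1 of the alkyne, and the methoxymethyl member carries a methoxymethyl group there. Left-hand side, both members: the same azomethine ylide, with N8 formally positive and bearing a methyl group, a double bond from N8 to C3, which bears a methyl group and a hydrogen, and a single bond from N8 to C9, a formally negative methylene end. Beside it stands the alkyne, C1 triple-bonded to C2, with a hydrogen on C2. Right-hand side, both members: one neutral molecule, a five-membered ring of N8, C9, C2, C1 and C3. New bonds are C3-C1 and C9-C2. C3-N8 drops to a single bond, and C1-C2 is a double bond on the right-hand side. As drawn, no link between two atoms is gone. The changed group sits directly on C1, an atom whose bonds change, on both sides of each reaction: in the chloro member through the chlorine atom itself, in the methoxymethyl member through its methylene carbon, with the oxygen one atom out from there and the methyl at the end of the chain.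

Only the level changes; the reaction energies stay electronic and in the gas phase; reaction energies are ranked with their signs, the more negative being the lower, and not ranked at 1.0 kcal/mol or less apart; for both members the reaction energy is taken between the separate, relaxed molecules of the two sides, right-hand side less left-hand side; at neither level is a structure relaxed again: reactants and products stand as optimised at B3LYP-D3(BJ)/def2-SVP.

The chloro member has a reaction energy of -85.8 kcal/mol at B3LYP/def2-SVP, the methoxymethyl member one of -78.0 kcal/mol: the chloro member is lower in reaction energy by 7.8 kcal/mol.

For the reaction energy at B3LYP-D3(BJ)/def2-SVP the calculation returns -92.1 kcal/mol for the chloro member and -85.0 kcal/mol for the methoxymethyl member; the chloro member's reaction energy is the lower of the two, by 7.1 kcal/mol.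

The methoxymethyl member's reaction energy less the chloro member's equals the energy of an exchange on paper, in which the methoxymethyl member's reaction runs forwards and the chloro member's backwards.

The shifts from B3LYP/def2-SVP to B3LYP-D3(BJ)/def2-SVP are -6.3 kcal/mol (the chloro member) and -7.0 kcal/mol (the methoxymethyl member); the difference was +7.8 kcal/mol and becomes +7.1 kcal/mol: a change of 0.7 kcal/mol.

For this class the count runs over 876 pairs, which draw on 582 reactions: this change of level shifts a reaction energy by 7.5 kcal/mol and the difference within a pair by 0.6 kcal/mol, median sizes; in eight pairs out of ten the difference changes by at most 1.2 kcal/mol; for the 784 pairs that can be ranked at B3LYP/def2-SVP, the ranking at B3LYP-D3(BJ)/def2-SVP is the same in 755, reversed in none and too close to call in 29; this pair was itself counted for the class.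

If a further pair from the class is to be judged, no correction is applied: the difference at B3LYP/def2-SVP is taken over at B3LYP-D3(BJ)/def2-SVP, and eight times out of ten that misses by 1.2 kcal/mol or less; the ranking is kept in 755 of 784 ranked pairs; for a single reaction energy the median shift is 7.5 kcal/mol: at least twice a difference's 0.6 kcal/mol; the 1.2 kcal/mol reflects how the differences scatter, not how accurate either level is.

Held against that rule, this pair's difference changes by 0.7 kcal/mol, within the rule's 1.2 kcal/mol; and the chloro member keeps the lower reaction energy from B3LYP/def2-SVP to B3LYP-D3(BJ)/def2-SVP.

How often such an estimate holds was counted on some computed cases of the class; for further cases it may hold less often.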